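Which bonds have to be made and broken in `C#C[C:9](C)([OH:4])[O:8][C:7](C)=O>>C#C[C:9](C)=[O:8].C[C:7](=O)[OH:4]`? O4-C7 forms, while O8-C7 and C9-O4 break, all in the same step, and C9-O8 rises to a double bond.

The steps of its class are taken from two public data sets and computed anew: those in which the same pattern of bonds between the same elements forms, breaks and changes in order.

What is the starting molecule? `C#C[C:9](C)([OH:4])[O:8][C:7](C)=O` is a single open-chain molecule, with no ring as drawn. Its centre is C9, a carbon with four single bonds: one to the ethynyl group, one to a methyl group, one to the hydroxyl oxygen O4 and one to O8. O8 is the bridging oxygen of an ester and joins C9 to C7. C7 is the carbonyl carbon of an acetyl group, and it bears a methyl group and a doubly bonded oxygen. C9 therefore holds two oxygens, and C7 is bonded to O8 but has no bond to O4.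

Which atoms carry the change? There are four of them: C9, O4, C7 and O8. Each of the four changing bonds joins two of these atoms, and at the saddle point they form a ring of four atoms. The ethynyl group, both methyl groups and the carbonyl oxygen on C7 are absent from the list of changing bonds. The hydrogen on O4 stays on O4 as drawn, and no bond to hydrogen is among the changes.

What comes out? Two separate molecules do. In the ketone `C#C[C:9](C)=[O:8]`, C9 bears O8 as its carbonyl oxygen. In acetic acid, `C[C:7](=O)[OH:4]`, C7 bears O4 as its hydroxyl oxygen.

Both barriers are electronic energies in the gas phase, counted from the minimum at the reactant end of the path, on geometries from B3LYP-D3(BJ)/def2-SVP. From M06-2X/def2-TZVP to ωB97M-V/def2-TZVP this step's barrier goes from 48.2 kcal/mol to 44.7 kcal/mol: by -3.5 kcal/mol. The class's own record, 112 steps computed alike: a median move of -3.6 kcal/mol, eight of ten from -5.0 kcal/mol to -2.8 kcal/mol: this step lies inside that span. What to allow for on a next step of this class computed alike: 1.4 kcal/mol around the barrier at M06-2X/def2-TZVP with the class's median added, as in eight of ten or more of these steps. For this step too the sum came within the allowance: 44.6 kcal/mol, 0.1 kcal/mol from its barrier at ωB97M-V/def2-TZVP; with nothing added the two barriers lie 3.5 kcal/mol apart; this step is one of the 112 steps counted.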